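`Cc1cc(N)[nH:2][cH:4]1`

Three atoms carry everything that changes in this step: N2, C4 and H4, which at the saddle point form a ring of three atoms. What has to be known before any energy is asked for? To begin with, what is bonded to what. The reactant `Cc1cc(N)[nH:2][cH:4]1` is a five-membered ring in which N2 bears one hydrogen and is joined to C4, and C4 bears H4. Next to C4 stands the carbon with the methyl group; on the other side of N2 stands the carbon with the amino group. In the product `CC1=[C-:4][NH2+:2]C(N)=C1` the former H4 sits on N2. So C4-H4 breaks and N2-H4 forms, a shift of one hydrogen between two neighbouring ring atoms. As drawn, N2 then holds two hydrogens and a formal positive charge, while C4 holds none and a formal negative charge. The whole step is `Cc1cc(N)[nH:2][cH:4]1>>CC1=[C-:4][NH2+:2]C(N)=C1`.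

How high is the climb for such a shift, and from where is it counted? A convention has to come ahead of the number: unless something else is named, an energy here is an electronic energy at B3LYP-D3(BJ)/def2-SVP in the gas phase, and a barrier is counted from the minimum at the reactant end of the path. The saddle point and the minima on both sides of it were optimised at that level, and every other level is a single point on those geometries. For the climb the calculation gives a 91.4 kcal/mol barrier in electronic energy above the minimum at the reactant end of the path at B3LYP-D3(BJ)/def2-SVP in the gas phase. And where does the path end? For the product side the calculation gives a reaction energy of 80.4 kcal/mol in electronic energy between the minima at the two ends of the path at B3LYP-D3(BJ)/def2-SVP in the gas phase.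

A barrier is always a barrier at some level. How much does this one move when the level changes? Take the closest relative by name at the start. There the calculation gives a 91.8 kcal/mol barrier in electronic energy above the minimum at the reactant end of the path at B3LYP/def2-SVP//B3LYP-D3(BJ)/def2-SVP in the gas phase, with a reaction energy of 80.8 kcal/mol in electronic energy between the minima at the two ends of the path at B3LYP/def2-SVP//B3LYP-D3(BJ)/def2-SVP in the gas phase. Set against the geometry's own level, in electronic energy in the gas phase, the change from B3LYP-D3(BJ)/def2-SVP to B3LYP/def2-SVP//B3LYP-D3(BJ)/def2-SVP moves the barrier, counted from the minimum at the reactant end of the path, by 0.3 kcal/mol, which counts as about the same.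

What does the next name in the series give? The calculation yields an 89.6 kcal/mol barrier in electronic energy above the minimum at the reactant end of the path at M06-2X/def2-TZVP//B3LYP-D3(BJ)/def2-SVP in the gas phase. The product end comes with a reaction energy of 77.3 kcal/mol in electronic energy between the minima at the two ends of the path at M06-2X/def2-TZVP//B3LYP-D3(BJ)/def2-SVP in the gas phase. As for the shift, in electronic energy in the gas phase, the change from B3LYP-D3(BJ)/def2-SVP to M06-2X/def2-TZVP//B3LYP-D3(BJ)/def2-SVP lowers the barrier, counted from the minimum at the reactant end of the path, by 1.8 kcal/mol.

One level remains to be asked. Here the calculation gives an 88.6 kcal/mol barrier in electronic energy above the minimum at the reactant end of the path at ωB97M-V/def2-TZVP//B3LYP-D3(BJ)/def2-SVP in the gas phase, and for the end of the path a reaction energy of 75.8 kcal/mol in electronic energy between the minima at the two ends of the path at ωB97M-V/def2-TZVP//B3LYP-D3(BJ)/def2-SVP in the gas phase. Against the geometry's own level, in electronic energy in the gas phase, the change from B3LYP-D3(BJ)/def2-SVP to ωB97M-V/def2-TZVP//B3LYP-D3(BJ)/def2-SVP lowers the barrier, counted from the minimum at the reactant end of the path, by 2.8 kcal/mol.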